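The starting molecule `[H]/N=[C:6](/[O:4][CH:5]=[O:1])[NH2:7]` is built around C6. That carbon carries three things: an imine nitrogen with its own hydrogen, the amino group N7, and the oxygen O4. Through O4 it is tied to a formyl group, in which C5 holds the hydrogen H5 and the carbonyl oxygen O1. The amino nitrogen and the formyl hydrogen sit at the two ends of a short chain that runs N7, C6, O4, C5, H5.

The products are three small molecules: `[O+:1]#[C-:5]`, `N=[C:6]=[O:4]` and `[NH3:7]`. Reading from one side to the other tells which bonds have to go. H5 leaves the formyl carbon: C5-H5 breaks. It ends up on the amino nitrogen: N7-H5 forms. The amino group leaves as ammonia: C6-N7 breaks. The formyl carbon is cut loose from the ester oxygen: C5-O4 breaks. O4 stays with C6, and C6-O4 rises to a double bond. What is left of the formyl group is C5 and O1 alone, drawn with a triple bond between them. At the saddle point the reacting atoms form a ring of five atoms.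

Three bonds are cut and one is made in the same step. How high is the climb? And how much does the number depend on the method used to get it? The geometries of the saddle point and of the minima on both sides were all found at B3LYP-D3(BJ)/def2-SVP, and the other methods were then applied to those structures as they stood.

A word on conventions before any number: energies are given in electronic energy at B3LYP-D3(BJ)/def2-SVP in the gas phase, unless something else is named, and a barrier is counted from the minimum at the reactant end of the path.

For the climb out of the starting molecule, the calculation finds that with the saddle point and the minima on both sides kept as optimised at B3LYP-D3(BJ)/def2-SVP, the barrier in electronic energy above the minimum at the reactant end of the path in the gas phase comes to 49.8 kcal/mol at B3LYP/def2-SVP, 51.0 kcal/mol at M06-2X/def2-TZVP, 48.8 kcal/mol at ωB97M-V/def2-TZVP and 49.3 kcal/mol at B3LYP-D3(BJ)/def2-SVP.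

Is anything won in energy by falling apart into three molecules? With the geometry's own method the calculation gives a reaction energy of 4.6 kcal/mol in electronic energy between the minima at the two ends of the path at B3LYP-D3(BJ)/def2-SVP in the gas phase. For the second method the calculation gives a reaction energy of 3.3 kcal/mol in electronic energy between the minima at the two ends of the path at B3LYP/def2-SVP//B3LYP-D3(BJ)/def2-SVP in the gas phase. For the third method it gives a reaction energy of 1.4 kcal/mol in electronic energy between the minima at the two ends of the path at M06-2X/def2-TZVP//B3LYP-D3(BJ)/def2-SVP in the gas phase. For the remaining one it gives a reaction energy of -1.0 kcal/mol in electronic energy between the minima at the two ends of the path at ωB97M-V/def2-TZVP//B3LYP-D3(BJ)/def2-SVP in the gas phase.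

Now the barriers again, this time each set against the geometry's own method. According to the calculation, going from B3LYP-D3(BJ)/def2-SVP to B3LYP/def2-SVP//B3LYP-D3(BJ)/def2-SVP, in electronic energy in the gas phase, moves the barrier, counted from the minimum at the reactant end of the path, by 0.4 kcal/mol, which counts as about the same. Next in line, going from B3LYP-D3(BJ)/def2-SVP to M06-2X/def2-TZVP//B3LYP-D3(BJ)/def2-SVP, in electronic energy in the gas phase, raises the barrier, counted from the minimum at the reactant end of the path, by 1.6 kcal/mol. For the remaining method, going from B3LYP-D3(BJ)/def2-SVP to ωB97M-V/def2-TZVP//B3LYP-D3(BJ)/def2-SVP, in electronic energy in the gas phase, moves the barrier, counted from the minimum at the reactant end of the path, by 0.5 kcal/mol, which counts as about the same.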